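At the reactant end of the path, before any bond has started to change, two separate molecules are present. As drawn, the reaction is `COC(=O)[c:3]1c(=O)o[cH:6][cH:5][cH:8]1.C/[CH:4]=[CH:9]/[N+](=O)[O-]>>COC(=O)[C@@:3]12C(=O)O[C@@H:6]([CH:5]=[CH:8]1)[C@H:4](C)[C@H:9]2[N+](=O)[O-]`. As drawn, from left to right, this step is a Diels-Alder reaction of a 2-pyrone with an alkene.

The pyrone is a six-membered ring of five carbons and one oxygen, with a carbonyl group on the ring carbon next to that oxygen. Its ring carbons C3, C8, C5 and C6 form a run of four atoms, drawn with double bonds at C3-C8 and C5-C6 and a single bond at C8-C5. C3 carries a methyl ester group and is also bonded to the ring carbonyl carbon, which places it between two carbonyl groups. C6 is bonded to the ring oxygen and carries one hydrogen. C5 and C8 each carry one hydrogen as well. The alkene consists of C4 and C9, joined by a double bond, with one hydrogen on each. C4 carries a methyl group and C9 a nitro group.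

Two bonds form between the molecules. C3-C9 forms between the ester-bearing ring carbon and the nitro-bearing alkene carbon. C6-C4 forms between the oxygen-bearing ring carbon and the methyl-bearing alkene carbon. Within the ring, C3-C8 drops to a single bond, C5-C6 drops to a single bond, and C8-C5 rises to a double bond. In the alkene, C9-C4 drops to a single bond. Nothing is cut: every link between atoms of the reactants remains in the product as drawn.

The product holds a new six-membered carbon ring made of C3, C8, C5, C6, C4 and C9. C3 and C6 are bridgehead atoms, and three bridges span them: the ring carbonyl carbon with the ring oxygen, C8 with C5, and C9 with C4. C3 now has four carbon neighbours and no hydrogen: the ester carbon, the ring carbonyl carbon, C8 and C9. C6 keeps its hydrogen and its ring oxygen and is bonded to C5 and C4. The nitro group on C9 and the ester group on C3 stand on neighbouring carbons, and the methyl group on C4 stands next to the oxygen-bearing C6.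

Counted from the complex of the two partners, the energies are electronic, at B3LYP-D3(BJ)/def2-SVP in the gas phase; how far a bond has come is measured by the share made of its change in Wiberg bond order from end to end of the path. 23.7 kcal/mol is the barrier, -14.3 kcal/mol the reaction energy. The saddle point has C3-C9 at 2.32 Å (bond order 0.31) and C6-C4 at 2.04 Å (bond order 0.47). At the saddle point the two forming bonds have come 41% of their way on the mean; its class, 181 steps computed alike, has a median of 40%, with eight of ten from 37% to 43%: this step lies inside that span. Cut in two at their median reaction energy, -14.4 kcal/mol, these steps stand so: the more downhill half has its saddle points at a median of 40%, the other half at 41%: within a point of each other: in this class the two halves do not part; this step is of the less downhill half. Its class beside two others computed alike, in the order of their median reaction energies; each gives that median and the median of how far the bonds have come at the saddle points: 127 steps of the kind a 1,2-shift of hydrogen in a singlet carbene: -55.2 kcal/mol, 48%; this step's own class, 181 steps: -14.4 kcal/mol, 40%; 709 steps of the kind an electrocyclic ring opening of a cyclobutenone to a vinylketene: -1.0 kcal/mol, 59%. Within 3 points of the median of this step's class: there lie eight of ten or more of its steps, and so much a next step of the class has to allow for. With the geometries unchanged, a better level, ωB97M-V/def2-TZVP, gives this step a reaction energy of -22.7 kcal/mol. At ωB97M-V/def2-TZVP the median reaction energy for this step's class would be about -21 kcal/mol in place of -14.4 kcal/mol.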